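The forecaster reasoned from `COC(=O)[CH:5]=[N+:3]=[N-:6].COC[C:2]#[C:9]C>>COC[C:2]1=[C:9](C)[N:6]=[N:3][C@@H:5]1C(=O)OC` that the internal triple bond would be a poor acceptor. As drawn, from left to right, this step is a 1,3-dipolar cycloaddition of a diazo compound to an alkyne. Partner A is `COC(=O)[CH:5]=[N+:3]=[N-:6]`, which bears N3, C5 and N6, and partner B is `C[C:9]#[C:2]COC`, which bears C2 and C9. C5 carries a hydrogen and the ester group, N3 is the central nitrogen and N6 is the terminal one. C2 carries the methoxymethyl group and C9 carries the methyl group. As drawn, C5-C2 and N6-C9 form and close a ring of five atoms: C2, C9, N6, N3 and C5. In the product, N3 and N6 are joined by a double bond, C2 and C9 are joined by a double bond, C5-N3 has dropped from a double to a single bond, and C5 is a stereocentre.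

The forecaster assumed that the methyl and methoxymethyl groups would leave the alkyne electron-neutral. It argued that the ester would reduce the nucleophilicity of the dipole carbon. The forecaster concluded that this mismatch would raise the barrier. Bending the linear alkyne and the linear diazo unit toward the ring should also push the barrier upward. The forecaster judged C5 to be the more nucleophilic end of the dipole. C2 should be its better partner, since the oxygen of the methoxymethyl group could stabilise developing charge by induction. The forecaster reasoned that C5-C2 would therefore be the shorter forming bond at the saddle point, with N6-C9 trailing. The forecaster pictured both forming bonds as still long and the alkyne as already bent, and it concluded that the transition state would be central.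

The calculation now takes over, and the next question is how high the barrier stands. Along the path from complex to product, the path runs in one stage. Unless something else is named, barriers are counted from the complex of the two partners and given in electronic energy, in the gas phase, at ωB97M-V/def2-TZVP//B3LYP-D3(BJ)/def2-SVP. On the geometries optimised at B3LYP-D3(BJ)/def2-SVP, the saddle point's and those of the minima on both sides, the barrier in electronic energy above the complex of the two partners in the gas phase comes to 24.1 kcal/mol at B3LYP-D3(BJ)/def2-SVP, 22.9 kcal/mol at PBE0-D3(BJ)/def2-SVP, 23.0 kcal/mol at PBE0-D3(BJ)/def2-TZVP, 27.0 kcal/mol at ωB97X-D/6-311+G(d,p) and 25.9 kcal/mol at ωB97M-V/def2-TZVP. The blind forecast of 22.0 kcal/mol for the barrier in electronic energy above the complex of the two partners at ωB97M-V/def2-TZVP//B3LYP-D3(BJ)/def2-SVP in the gas phase was 3.9 kcal/mol too low. The path ends with a -42.9 kcal/mol reaction energy between the minima at the two ends of the path, in electronic energy at ωB97M-V/def2-TZVP//B3LYP-D3(BJ)/def2-SVP in the gas phase.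

Two pairings of frontier orbitals are open to the reactants. The gap from the HOMO of partner A to the LUMO of partner B at B3LYP-D3(BJ)/def2-SVP, 7.7 eV, is larger than the gap from the HOMO of partner B to the LUMO of partner A at B3LYP-D3(BJ)/def2-SVP, 4.9 eV.

The next question is where the forming bonds stand at the saddle point. The optimised structure has a C5-C2 distance of 2.27 Å at the transition state. The forecast of 2.22 Å for C5-C2 was 0.05 Å too short, which counts as a hit. At the nitrogen end of the dipole, the computed geometry has an N6-C9 distance of 2.22 Å. The forecast of 2.52 Å for N6-C9 was 0.30 Å too long. Next come a C5-C2 distance of 1.50 Å at the product end of the path and an N6-C9 distance of 1.43 Å.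

A second measure of the saddle point comes from the electrons between the atoms. The bond orders are of Wiberg's kind, in the IAO basis and the charges are IAO charges, at B3LYP-D3(BJ)/def2-SVP. The saddle point carries a bond order of 0.29 for C5-C2 at the transition state and a bond order of 0.29 for N6-C9. The same structure also carries a bond order of 1.25 for C5-N3, a bond order of 2.29 for N3-N6 and a bond order of 2.45 for C2-C9. C5-C2 has made 29% of its change in bond order, and N6-C9 has made 27% of its change in bond order. The blind forecast that the transition state would be central does not hold: this is an early transition state.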